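What changes in this step, atom by atom, and what can I carry over to a further step like it? Start from the groups drawn at the reacting atoms: `C[Se@@:3](=[O:6])[CH2:7][CH2:8]C(F)(F)F>>C[Se:3][OH:6].FC(F)(F)[CH:8]=[CH2:7]`. As drawn, from left to right, this step is a selenoxide syn elimination. On the left stands one molecule, `C[Se@@:3](=[O:6])[CH2:7][CH2:8]C(F)(F)F`. Its selenium, Se3, carries a methyl group, the oxygen O6 on a drawn double bond, and the methylene carbon C7, and it is drawn with a defined configuration. C7 is joined to C8, which bears the trifluoromethyl group and the hydrogen H8. On the right stand two molecules. The first, `C[Se:3][OH:6]`, has a selenium with a methyl group and O6, and O6 carries the former H8. The second, `[CH2:7]=[CH:8]C(F)(F)F`, is an alkene with a methylene end at C7 and the trifluoromethyl group on C8. H8-O6 is the new bond, while H8-C8 and C7-Se3 are gone. C8-C7 rises to a double bond, and Se3-O6 drops to a single bond. Both levels are run on one set of geometries, from B3LYP-D3(BJ)/def2-SVP; the comparison is of electronic energies in the gas phase; a reaction energy is the difference between the separate, relaxed molecules of the two sides. From M06-2X/def2-TZVP to ωB97M-V/def2-TZVP this step's reaction energy goes from 3.6 kcal/mol to 4.5 kcal/mol, a shift of +0.9 kcal/mol. Over 99 counted steps of this class, the same change of level shifts the reaction energy by +1.0 kcal/mol in the median, by +0.6 kcal/mol to +1.4 kcal/mol in eight of ten; this step, one of those counted, lies inside that span. For a further step in this class, the reaction energy at ωB97M-V/def2-TZVP is estimated as the one at M06-2X/def2-TZVP plus 1.0 kcal/mol, usually to within 0.4 kcal/mol (how far that span reaches from its median); such a margin covers the move from one level to the other and says nothing of the error left at the second. This step by the rule: 3.6 kcal/mol plus 1.0 kcal/mol comes to 4.6 kcal/mol, where ωB97M-V/def2-TZVP gives 4.5 kcal/mol, a gap of 0.1 kcal/mol, inside the margin.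

How often such an estimate holds was counted on some computed cases of the class; for further cases it may hold less often.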